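The question: for the step `[H]/N=[C:5](C)\[C:8](C)=[C:7](\O)[O:6]C>>[H]/N=[C:5](/C)[O:6]C.C[C:8]#[C:7]O`, which bonds change between the labelled atoms, and what does its barrier come to at two levels of calculation, among the steps of its class and for a next one? The reacting carbon C5 bears a methyl group and a doubly bonded nitrogen that carries one hydrogen, and it is joined to C8; C8 bears a second methyl group and is doubly bonded to C7; C7 bears a hydroxyl group and the oxygen O6, which carries a methyl group of its own. In this step a carbon-oxygen bond forms, a carbon-carbon bond breaks, a carbon-oxygen bond breaks and a carbon-carbon double bond becomes a triple bond; the steps of its class, steps that start from one molecule, taken from a public data set and computed anew, all share this pattern of bonds between the same elements. Membership goes by the changing bonds and by which of them share an atom, not by what else the molecule bears; the largest member has 10 non-hydrogen atoms. The reactant is a single open chain in which O6 and C5 are unbonded, with C7 and C8 lying between them. In the step, O6 leaves C7 for C5: C5-O6 forms and C7-O6 breaks. C8-C5 breaks as well, which splits the molecule into two. At the saddle point, C5, O6, C7 and C8 make up a ring of four atoms. In `[H]/N=[C:5](/C)[O:6]C`, C5 bears O6 in place of C8, next to its methyl group and the doubly bonded nitrogen. In `C[C:8]#[C:7]O`, C7-C8 is a triple bond, with the methyl group on C8 and the hydroxyl group on C7. The geometries come from B3LYP-D3(BJ)/def2-SVP; the barriers, electronic energies in the gas phase, count from the minimum at the reactant end of the path. This step's barrier reads 92.2 kcal/mol at B3LYP-D3(BJ)/def2-SVP and 94.6 kcal/mol at ωB97M-V/def2-TZVP, a move by +2.4 kcal/mol. For that change the class's median is +0.3 kcal/mol over 87 steps computed alike; eight of ten lie between -4.0 kcal/mol and +4.1 kcal/mol; this step lies inside that span. A small median move, +0.3 kcal/mol: the allowance is what to mind; for a next step computed alike expect the barrier at ωB97M-V/def2-TZVP within 4.3 kcal/mol of its barrier at B3LYP-D3(BJ)/def2-SVP plus the class's median: of the steps counted, eight of ten or more bear that out. This step's own barriers, 92.2 kcal/mol at B3LYP-D3(BJ)/def2-SVP and 94.6 kcal/mol at ωB97M-V/def2-TZVP, differ by 2.4 kcal/mol; adding the median gives 92.5 kcal/mol and leaves 2.1 kcal/mol: within the allowance. This step belongs to the 87 steps counted.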